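I sit where the forecaster sat, with the structures and nothing else. `c1c(n[c:4]([Cl:3])c(C(C)(C)C)n1)C(=O)Nc1cc(cc(O)c1)Cl.C1C[NH:5]CC1>>c1c(C(=O)Nc2cc(cc(Cl)c2)O)n[c:4](c(n1)C(C)(C)C)[NH+:5]1CCCC1.[Cl-:3]`

The forecaster thought C4 would be a good electrophile. It reasoned that the neighbouring ring nitrogen of an electron-poor pyrazine would draw density away from C4. It expected the carboxamide group to withdraw further density and to help hold the negative charge in the ring.

I pause and read the drawing myself. The ring bearing Cl3 has six atoms, two of them nitrogen. C4 carries Cl3 and is bonded to the ring carbon with the tert-butyl group. N5 belongs to the five-membered ring of the pyrrolidine. C4-N5 forms. C4-Cl3 breaks. Two neutral molecules stand on the left, and a cation and a chloride anion stand on the right.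

The forecaster reasoned that this charge separation would be costly in the gas phase. It expected the tert-butyl group to hinder the approach of the pyrrolidine and to add to the barrier. The forecaster judged that the activated ring would offset only part of that cost. It reasoned that N5 would have to be largely bonded to C4 before the ring and the chlorine could take up the charge. So it expected a transition state late in C4-N5 formation. It also expected C4-Cl3 to be clearly stretched there. It guessed one barrier and one length for each of these two bonds.

What happens here is an attack of a neutral amine at a chlorine-bearing heteroaryl carbon.

I turn to the calculation and ask how high the climb is. Barriers start from the separate molecules, as gas-phase electronic energy. Behind both energies and geometries stands OrbMol v2 (a neural network potential). The climb comes out as a barrier of 16.0 kcal/mol. The blind guess of 29.0 kcal/mol for the barrier was 13.0 kcal/mol too high. A single starting conformer stands behind the barrier.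

Now I look at the bonds. Charges and Wiberg bond orders are those of GFN2-xTB. The saddle point pairs C4-N5 with a bond order of 0.57 in the transition structure with C4-Cl3 with a bond order of 0.78. I check the two partners next. The substrate has taken up electron density at the transition state, and the pyrrolidine has given up electron density at the saddle point.

I take the new bond now. The product has C4-N5 measuring 1.46 Å at the product end. The saddle point has a C4-N5 distance of 1.75 Å at the saddle point. The guess of 1.65 Å for C4-N5 came out 0.10 Å too short.

I finish with the bond to chlorine. The reactant has C4-Cl3 of length 1.74 Å at the reactant end. The saddle point has C4-Cl3 measuring 1.89 Å in the transition structure. The forecast of 2.20 Å for C4-Cl3 was 0.31 Å too long. The potential stands in for ωB97M-V in def2-TZVPD. To match DFT on similar steps, the energy of the saddle point was lowered by three tenths of a kcal/mol.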